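`C[C:5](C)=[S+:6][O-:9].Clc1ccc([C:3]#[CH:7])cc1`

Start with what you can see on the drawing. C5 carries two methyl groups and is double-bonded to S6, which bears a formal positive charge. S6 in turn holds O9, which bears a formal negative charge. On the other molecule, C3 carries a phenyl ring with chlorine at the para position, and C7 carries a single hydrogen. Here is the step as drawn: `C[C:5](C)=[S+:6][O-:9].Clc1ccc([C:3]#[CH:7])cc1>>C[C:5]1(C)[S:6][O:9][C:3](c2ccc(Cl)cc2)=[CH:7]1`.

The step drawn here, read from left to right, is a 1,3-dipolar cycloaddition of a sulfine (a thiocarbonyl oxide) to an alkyne.

Which bonds must form? Two: C5-C7 and O9-C3. The carbon with the two methyl groups therefore ends up joined to the carbon with the hydrogen, and oxygen ends up joined to the carbon with the aryl ring. C5-S6 drops to a single bond. C7-C3, drawn triple on the left, stands as a double bond on the right. The product is a five-membered ring with sulfur and oxygen next to each other.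

How high is the saddle point on the way there? Above what do you count it? And what happens to the figure when the method changes? You need one convention for all of this: energies are given in electronic energy at ωB97M-V/def2-TZVP//B3LYP-D3(BJ)/def2-SVP in the gas phase and a barrier is counted from the separated molecules, unless something else is named.

The calculation gives this saddle point a barrier of 23.5 kcal/mol above the separated molecules, in electronic energy at ωB97M-V/def2-TZVP//B3LYP-D3(BJ)/def2-SVP in the gas phase. But the two molecules can also meet in a complex at the reactant end of the path. Start from there, and the same saddle point carries a barrier of 30.4 kcal/mol above the complex of the two partners, in electronic energy at ωB97M-V/def2-TZVP//B3LYP-D3(BJ)/def2-SVP in the gas phase.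

How far apart do the two starting points lie at the level of the geometries? Counted from the complex of the two partners the barrier in electronic energy at B3LYP-D3(BJ)/def2-SVP in the gas phase is 9.5 kcal/mol higher than counted from the separated molecules. One caution: in a basis of this size each partner borrows the other's basis functions once the two are close, which lowers the complex and the transition state by a few kcal/mol against the separated molecules (basis-set superposition).

Now turn to the level of theory. Keep every geometry as it stands, and change only the method that evaluates the energy. Side by side, the barrier in electronic energy above the separated molecules in the gas phase, always with the saddle point and the minima on both sides as optimised at B3LYP-D3(BJ)/def2-SVP, comes to 12.7 kcal/mol at B3LYP-D3(BJ)/def2-SVP, 20.0 kcal/mol at B3LYP/6-31G(d), 25.6 kcal/mol at ωB97X-D/def2-TZVP and 23.5 kcal/mol at ωB97M-V/def2-TZVP. What does each shift come to? With B3LYP-D3(BJ)/def2-SVP as the reference, B3LYP/6-31G(d)//B3LYP-D3(BJ)/def2-SVP gives a barrier, counted from the separated molecules, that is 7.3 kcal/mol higher, in electronic energy in the gas phase. In the same way, with B3LYP-D3(BJ)/def2-SVP as the reference, ωB97X-D/def2-TZVP//B3LYP-D3(BJ)/def2-SVP gives a barrier, counted from the separated molecules, that is 12.9 kcal/mol higher, in electronic energy in the gas phase.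

Where does the step lead, once the ring has closed? The path has a -41.9 kcal/mol reaction energy between the minima at the two ends of the path, in electronic energy at ωB97M-V/def2-TZVP//B3LYP-D3(BJ)/def2-SVP in the gas phase. The path shows a -50.4 kcal/mol reaction energy between the minima at the two ends of the path, in electronic energy at B3LYP-D3(BJ)/def2-SVP in the gas phase.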